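How much of the new ring bond is in place when this open chain passes its saddle point?

The step as drawn is `CC(C)/[C:7](=[N:9]\C)[N-:6][N+:8]#[C:5]c1ccccc1>>CC(C)[c:7]1[n:9](C)[c:5](-c2ccccc2)[n:8][n:6]1`.

The step drawn here, read from left to right, is a ring closure of an N-imidoyl nitrile imine to a 4H-1,2,4-triazole.

Read the left side along the chain. C7 carries the isopropyl group and a double bond to N9, and N9 carries the methyl group. C7 also holds N6, which bears the formal negative charge. N6 is joined to N8, which bears the formal positive charge, and N8 is triple-bonded to C5, which carries the phenyl ring. The right side is a five-membered ring with no formal charges. One bond forms as drawn, C5-N9, and none breaks. The rest of the change is a reshuffling of bond types along the chain: N6-C7 rises to a double bond, C7-N9 drops to a single bond, and C5-N8 goes from triple to double.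

That leaves several open questions. N9 has to reach C5: how close are the two at the transition state? How far has each of the shifting bonds moved by then? Does the triple bond at C5 give way while N9 is still distant?

The optimised structure of the transition state shows a C5-N9 distance of 2.50 Å at the transition state, and the path ends with a C5-N9 distance of 1.38 Å at the product end of the path.

For the bonds themselves, the bond orders are of Wiberg's kind, in the IAO basis and the charges are IAO charges, at B3LYP-D3(BJ)/def2-SVP. The forming bond shows a C5-N9 bond order of 0.17 at the transition state, and C5-N9 has made 11% of its change in bond order. Along the chain, the same structure has an N6-C7 bond order of 1.12, a C5-N8 bond order of 2.20 and a C7-N9 bond order of 1.74.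

Has charge moved on the two atoms that are closing in on each other? For C5 the calculation has a charge of 0.08 e on C5 at the reactant end of the path and then a charge of 0.13 e on C5 at the transition state. For N9 it has a charge of -0.36 e on N9 at the reactant end of the path and then a charge of -0.34 e on N9 at the transition state.

Where does this structure stand between the two ends? The saddle point is early. Is there a halt anywhere on the way to the ring? The path has a single stage.

Now the cost. Unless the sentence names something else, read every energy as electronic energy at ωB97M-V/def2-TZVP on geometries from B3LYP-D3(BJ)/def2-SVP in the gas phase and every barrier as measured from the reactant at its lowest located minimum. The climb to the saddle point comes out as a barrier that comes to 3.7 kcal/mol in electronic energy above the reactant at its lowest located minimum at ωB97M-V/def2-TZVP//B3LYP-D3(BJ)/def2-SVP in the gas phase. And where does the step end? The ring closure finishes with a reaction energy that comes to -64.1 kcal/mol in electronic energy between the reactant and the product, each at its lowest located minimum at ωB97M-V/def2-TZVP//B3LYP-D3(BJ)/def2-SVP in the gas phase.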